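The bonds stay the same on both sides of this step: every atom keeps its partners, and start and end are drawn alike. Here is the molecule: `[C:4](/[N:6]1[CH2:3][CH2:7][CH2:2][C@@H:5]([CH2:1]1)[CH3:9])(S)=[N:8]\N=C(/C)c1cccc[n+]1[O-]`. The moving part runs C3-C7-C2-C5-C1-N6, which takes in the whole saturated ring, with N6 joined back to C3. What happens here is a piperidine ring moving out of its chair. C5 carries the methyl group C9, while C1, C2, C3 and C7 are plain methylene carbons. Outside the ring, N6 holds C4, C4 carries a sulfur and N8, and the arm continues from N8 through another nitrogen to a carbon bearing a methyl group and a pyridine oxide ring. Both energies and geometries were produced by a neural network potential, OrbMol v2.

The forecaster saw only the drawing and the motion, and began from the cyclohexane-like baseline of a chair passing over a half-chair-type barrier into a twist form. N6 looked unlike an ordinary amine nitrogen: tied into the thiocarbonyl-like carbon C4, it was taken to be almost flat with its lone pair shared, and that corner of the ring was judged a little off the ideal chair, which trimmed both the barrier and the end energy somewhat. The substituent on N6 was pictured pressing on the equatorial hydrogens of C1 and C3, but that strain sat in the chair and was partly eased on twisting, so the forecaster gave it little net weight. The methyl C9 began equatorial without penalty, and in the twist form it was thought to find a pseudo-equatorial site at the small price of some flagpole or gauche contacts. The hydrazone arm and the pyridine oxide were treated as distant spectators, able at most to nudge things through the sulfur and nitrogen conformation. On those grounds the forecaster committed to a barrier and an end energy at the low edge of the baseline.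

The potential aims to copy ωB97M-V with def2-TZVPD. A chair lies at the start and a boat-like form at the end. In the chair, C9 on C5 is equatorial. Values are gas-phase electronic energy, measured from the first minimum. The path out of the chair crosses a 6.3 kcal/mol barrier. The barrier comes from one starting conformer. The step ends 3.8 kcal/mol above its start, and the boat-like form sits behind a return barrier of 2.5 kcal/mol. Next come the ring's shape and the corner at N6. At the transition state the ring's puckering amplitude comes to 0.61 Å; it is 0.55 Å in the chair and 0.75 Å in the boat-like form. In the chair the angle sum at N6 is about 355°, at the saddle point 360°, in the boat-like form about 360°. At the saddle point the tilt about C4-N6, counted from flat, comes to about 0°. Other ways out of this chair, and the other chair, were not computed. Now the forecast against the numbers. For the barrier the forecast came to 10.0 kcal/mol, 3.7 kcal/mol too high. For end minus start the guess came to 5.0 kcal/mol, 1.2 kcal/mol too high.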